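`C[C:8](=[CH2:5])[CH-:1][N+:4](c1ccco1)=[CH2:7]`

Look at the bonds C7-C5, N4-C7, C1-C8 and C8-C5 in `C[C:8](=[CH2:5])[CH-:1][N+:4](c1ccco1)=[CH2:7]>>C[C:8]1=[CH:1][N:4](c2ccco2)[CH2:7][CH2:5]1`: which have to be made, and which broken? The step drawn here, read from left to right, is a 1,5-electrocyclisation of a C-vinyl azomethine ylide. What do you have on the left? The reactant is an open chain of five heavy atoms, running C5, C8, C1, N4, C7, with a formal positive charge on N4 and a formal negative charge on C1. C5 and C7 are its two methylene ends, drawn with double bonds to C8 and N4. C8 carries a methyl group, C1 carries one hydrogen, and N4 carries a furan ring, joined through the carbon next to the ring oxygen. And on the right? The product is a neutral five-membered ring of C8, C1, N4, C7 and C5, and N4 has three carbon neighbours there. Which bond is new? C7-C5 forms, joining the two methylene ends. Which bond is gone? None outright: you break no atom away from its partner. The drawn double bonds shift instead. N4-C7 drops to a single bond, C8-C5 drops to a single bond, and C1-C8 rises to a double bond. A reaction energy is the difference between the reactant and the product, each at its lowest located minimum; one set of geometries, optimised at B3LYP-D3(BJ)/def2-SVP, serves both levels; electronic energies in the gas phase are used throughout. This step's reaction energy is -47.8 kcal/mol at B3LYP-D3(BJ)/def2-SVP and -44.6 kcal/mol at B3LYP-D3(BJ)/def2-TZVP; that is a shift of +3.2 kcal/mol. Over 124 counted steps of this class, the shift has a median of +2.9 kcal/mol, eight of ten from +2.3 kcal/mol to +3.9 kcal/mol; this step, one of those counted, lies inside that span. As to a further step of the class, the reaction energy at B3LYP-D3(BJ)/def2-TZVP is estimated as the one at B3LYP-D3(BJ)/def2-SVP plus 2.9 kcal/mol, usually to within 1.0 kcal/mol, that span's farthest reach from its median; such a margin covers the move from one level to the other and says nothing of the error left at the second. This step by the rule: -47.8 kcal/mol plus 2.9 kcal/mol comes to -44.9 kcal/mol, against -44.6 kcal/mol at B3LYP-D3(BJ)/def2-TZVP; the two values lie 0.3 kcal/mol apart, inside the margin.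

How often such an estimate holds was counted on some computed cases of the class; for further cases it may hold less often.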